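Which bonds does the step `[N-:7]=[N+:5]=[O:6].C[C:1]#[C:2]c1ccccc1F>>C[c:1]1[n:7][n:5][o:6][c:2]1-c1ccccc1F` make and lose, and where does it stand within its class?

On the left, C1 of the alkyne carries a methyl group and C2 carries a phenyl ring with a fluorine on the ring carbon next to the point of attachment; the triple bond joins these two carbons. As drawn, from left to right, this step is a 1,3-dipolar cycloaddition of nitrous oxide to an alkyne. The other molecule, nitrous oxide, is a chain of three atoms, N7, N5 and O6, drawn with two double bonds, a formal negative charge on the terminal N7 and a formal positive charge on the central N5. On the right stands one molecule with a ring of five atoms, running C1, N7, N5, O6, C2 and back to C1. Two bonds are new: O6-C2, which ties the oxygen end of the chain to the carbon bearing the fluorinated ring, and N7-C1, which ties the nitrogen end to the carbon bearing the methyl group. The triple bond between C2 and C1 is gone, and that pair is now a bond of the ring. The double bond O6-N5 of the chain is gone as well, while N5-N7 stays double in the product's Kekulé form, and these two pairs are ring bonds too. The formal charges on N7 and N5 are absent from the product.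

The energies are electronic, in the gas phase; both levels are run on one set of geometries, from B3LYP-D3(BJ)/def2-SVP; by reaction energy is meant the difference between the separate, relaxed molecules of the two sides. For this step the calculation gives a reaction energy of -37.9 kcal/mol at B3LYP/def2-SVP and of -43.3 kcal/mol at B3LYP-D3(BJ)/def2-SVP; the shift is -5.4 kcal/mol. Within the class, over 119 counted steps, the same change of level shifts the reaction energy by -4.3 kcal/mol in the median, by -6.0 kcal/mol to -3.9 kcal/mol in eight of ten; this step is among those counted and lies inside that span. For a further step of this class, the estimate of the reaction energy at B3LYP-D3(BJ)/def2-SVP is the value at B3LYP/def2-SVP less 4.3 kcal/mol; 1.7 kcal/mol is the margin (how far that span reaches from its median); that margin is on the change of level alone. On this step: -37.9 kcal/mol less 4.3 kcal/mol gives -42.2 kcal/mol, where B3LYP-D3(BJ)/def2-SVP gives -43.3 kcal/mol; the difference, 1.1 kcal/mol, is inside the margin; the rule aside, 5.4 kcal/mol separates the value at B3LYP/def2-SVP from the value at B3LYP-D3(BJ)/def2-SVP.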